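Start at the reactant end of the path, with the reaction as drawn on the board: `CC[N:7]=[N+:3]=[N-:5].C[C:8](C)=[CH:4][N+](=O)[O-]>>CC[N:7]1[N:3]=[N:5][C@H:4]([N+](=O)[O-])[C:8]1(C)C`. On the left you have `CC[N:7]=[N+:3]=[N-:5]`, an azide. Read its chain of three nitrogens from the ethyl group outward: N7 carries the ethyl group, N3 in the middle carries a formal positive charge, and N5 at the end carries a formal negative charge. On the right you have `C[C:8](C)=[CH:4][N+](=O)[O-]`, an alkene. C8 carries two methyl groups, and C4 carries one hydrogen and the nitro group.

As drawn, from left to right, this step is a 1,3-dipolar cycloaddition of an azide to an alkene.

Now compare the two sides, and do it yourself before you trust me. The right side of the arrow is `CC[N:7]1[N:3]=[N:5][C@H:4]([N+](=O)[O-])[C:8]1(C)C`, and it has a five-membered ring. Walk round that ring and you pass N7, N3, N5, C4 and C8, then come back to N7. N3 stands between N7 and N5 on both sides of the arrow, so the three nitrogens stay in one chain. Two bonds form, N7-C8 and N5-C4, and C8-C4 and N7-N3 each drop to a single bond.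

You need two conventions for what comes next. Throughout, energies are given in electronic energy at B3LYP-D3(BJ)/def2-SVP in the gas phase, unless something else is named, and a barrier is counted from the complex of the two partners. Likewise, by bond order is meant the Wiberg bond order in the IAO basis, by charge the IAO charge.

So which distances do you watch as we set off along the path? Take N7 with C8 and N5 with C4: 4% into the stretch of the path in which the bonds change, the electronic energy at B3LYP-D3(BJ)/def2-SVP in the gas phase stands at 10.5 kcal/mol above the complex of the two partners; N7-C8 is 2.47 Å long (bond order 0.07), N5-C4 is 2.61 Å long (0.05).

How high is the top of the climb? The calculation gives a barrier in electronic energy above the complex of the two partners at B3LYP-D3(BJ)/def2-SVP in the gas phase that comes to 20.4 kcal/mol. Right beside it stands a barrier in electronic energy above the complex of the two partners at ωB97M-V/def2-TZVP//B3LYP-D3(BJ)/def2-SVP in the gas phase that comes to 23.4 kcal/mol.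

Where on the path does that top lie? The transition state lies at 45% of the stretch of the path in which the bonds change.

And how far have the bond changes come at that point? Judged by how far the bond changes have come at the transition state, 36% on average (under 40% early, over 60% late), the transition state is early; the per cent of the stretch says where it lies on the way, which is another measure. The path has a single stage.

Now carry on beyond the top, and look again at N7-C8 and N5-C4: 77% into the stretch of the path in which the bonds change, the electronic energy at B3LYP-D3(BJ)/def2-SVP in the gas phase stands at 6.8 kcal/mol above the complex of the two partners; N7-C8 is 1.74 Å long (bond order 0.75), N5-C4 is 1.82 Å long (0.74).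

Note that at 77% of that stretch the path is not yet at its end: the energy there lies 24.3 kcal/mol above the minimum at the product end of the path. For the step as a whole, the calculation has a -17.5 kcal/mol reaction energy in electronic energy between the minima at the two ends of the path at B3LYP-D3(BJ)/def2-SVP in the gas phase.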